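`C[BH-:3](C)[O+:8]=[C:4](C)CC1CC1`

Boron B3 carries two methyl groups and the hydrogen H3, and carbon C4 carries a methyl group and a cyclopropylmethyl group, in the step `C[BH-:3](C)[O+:8]=[C:4](C)CC1CC1>>C[B:3](C)[O:8][C@H:4](C)CC1CC1`. The step drawn here, read from left to right, is a hydride shift from boron to carbon in the Lewis adduct of a borane and a carbonyl compound. The reactant is one molecule in which B3 is joined to O8, and O8 is joined to C4 by a double bond. The formal charges stand on neighbouring atoms, negative on B3 and positive on O8. The borane part consists of B3 with its two methyl groups and H3, so B3 bears four substituents. The carbonyl part consists of O8, C4 and the two carbon groups on C4. C4 bears three substituents, and none of them is a hydrogen. A methylene group links C4 to a three-membered carbon ring, and this ring keeps all its bonds in the step, as do the methyl groups on B3 and C4. Four atoms react: B3, H3, C4 and O8. The bond B3-H3 breaks, which leaves boron without hydrogen. The new bond H3-C4 forms between that hydrogen and the carbonyl carbon. C4-O8 drops to a single bond. B3-O8 is drawn as a single bond on both sides. The product is neutral as drawn, with both formal charges gone: B3 bears three substituents, namely its two methyl groups and O8; O8 bridges B3 and C4; and C4, now bonded to the former H3, bears four different substituents and is a stereocentre, drawn with a defined configuration. Both barriers count from the reactant at its lowest located minimum, at B3LYP-D3(BJ)/def2-SVP in the gas phase, with geometries and harmonic frequencies of that level; in this class one molecule passes through the saddle point. Added here is the change in zero-point energy, the energy that a molecule's vibrations keep even at absolute zero. A correction of -0.6 kcal/mol leads from 12.4 kcal/mol in electronic energy to 11.8 kcal/mol with zero-point energy. Over 177 counted reactions of the class: a median of -0.9 kcal/mol, -1.2 kcal/mol to -0.7 kcal/mol for four in five. For a further reaction of the class: its electronic barrier less 0.9 kcal/mol, margin 0.3 kcal/mol: enough in at least four of five counted reactions. What the median correction gives here, 11.5 kcal/mol, misses the computed 11.8 kcal/mol by 0.3 kcal/mol: inside the margin.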